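In `FC(F)[C@@H:8]([CH2:6][CH:1]=[CH2:4])[CH:5]=[CH2:9]>>FC(F)/[CH:8]=[CH:5]\[CH2:9][CH2:4][CH:1]=[CH2:6]`, C4-C9 forms and C6-C8 breaks. The step drawn here, read from left to right, is a Cope rearrangement. The reactant is an open-chain diene. Its stereocentre C8 carries a hydrogen, a difluoromethyl group, a vinyl unit made of C5 and C9, and an allyl unit made of C6, C1 and C4. C4 and C9 are the terminal methylene ends of the two double bonds. C1-C6 rises to a double bond and C4-C1 drops to a single bond; C8-C5 rises to a double bond and C5-C9 drops to a single bond. At the saddle point the reacting atoms form a ring of six atoms, a chair. The product is again an open-chain diene, with a terminal methylene at C6 and, across the new internal double bond, the difluoromethyl group on C8 cis to C9. B3LYP-D3(BJ)/def2-SVP, gas phase, for energies, geometries and harmonic frequencies alike; in this class one molecule passes through the saddle point, and both barriers count from the reactant at its lowest located minimum. No vibration is ever at rest; what all of them keep at absolute zero is the zero-point energy, and its change enters the barrier. This step has an electronic barrier of 32.9 kcal/mol; with zero-point energy it stands at 32.4 kcal/mol: a correction of -0.5 kcal/mol. Over 506 counted steps of the class: a median correction of -1.1 kcal/mol, -1.5 kcal/mol to -0.5 kcal/mol for four in five; this step's correction lies at the upper end of that range. Taking 1.1 kcal/mol off the electronic barrier of each of these steps gave the one with zero-point energy to within 0.6 kcal/mol in at least four cases in five: the margin to keep. Here: 31.8 kcal/mol with the median correction, 32.4 kcal/mol by the calculation: 0.6 kcal/mol apart, inside the margin.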